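Question: in the step `C[C@@H:3]1[S:4][CH:1]=[C:8]1c1ccoc1>>C/[CH:3]=[C:8](\c1ccoc1)[CH:1]=[S:4]`, which bonds have to change, and how high is the barrier?

S4-C3 breaks, S4-C1 rises to a double bond, C8-C3 rises to a double bond, and C1-C8 drops to a single bond. Those four bonds are the whole list, and no atom pair that is unbonded in the reactant becomes bonded in the product.

Read the reactant `C[C@@H:3]1[S:4][CH:1]=[C:8]1c1ccoc1` as drawn: C3, S4, C1 and C8 make up a four-membered ring. S4 is bonded to C3 and C1, C1 is doubly bonded to C8, and C8 closes the ring to C3. C3 is a stereocentre and carries a methyl group and a hydrogen. C1 carries one hydrogen. C8 carries a furan ring, and none of the bonds of that furan ring stands on the list.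

With S4-C3 broken, the ring is open, and a chain remains with S4 at one end and the methyl group at the other. Now count the electrons: the two of S4-C3 and the two of the double bond between C1 and C8 are the four that end up in the two double bonds of the product, one to sulfur and one between C8 and C3. In the product `C/[CH:3]=[C:8](/[CH:1]=[S:4])c1ccoc1`, S4 is bonded to C1 alone, as a thioaldehyde group, and C1-C8 links that group to the carbon that bears the furan ring. The stereocentre at C3 is gone: C3 is now an alkene carbon with the methyl group and a hydrogen, and the double bond is drawn with the methyl group trans to C1.

The step has one reactant and one product, and the height of its barrier is the question that remains.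

Energies are electronic, at B3LYP-D3(BJ)/def2-SVP; the barrier is counted from the minimum at the reactant end of the path; each number in a solvent rests on single points at the gas-phase geometries and is set against the gas phase; 0.5 kcal/mol or less counts as about the same. For this ring opening the calculation finds a barrier of 21.7 kcal/mol in the gas phase. In acetonitrile the conductor-like model lowers the barrier by 1.2 kcal/mol and SMD lowers it by 1.4 kcal/mol. In toluene the conductor-like model lowers the barrier by 0.6 kcal/mol and SMD lowers it by 0.9 kcal/mol. Of the two solvents in the conductor-like model, acetonitrile gives the lower barrier, by 0.6 kcal/mol. By charge is meant the IAO charge. The labelled atoms are the ring atoms C3, S4, C1 and C8 of the drawn reactant, and the bonds that change at them are S4-C3, which breaks, S4-C1 and C8-C3, which rise to double bonds, and C1-C8, which drops to a single bond. The labelled atoms bear 0.15 e less charge, whatever its sign, at the transition state than at the reactant end of the path. Of every 100 steps computed alike whose labelled atoms bear over 0.10 e less charge, signs aside, at the transition state, acetonitrile in the conductor-like model lowers the barrier in 31, leaves it about the same in 36 and raises it in 33: this step is one of the 31 with the lower barrier; in SMD acetonitrile lowers this step's barrier.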